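Begin at the reactant end of the path, before any bond has started to change. You have two molecules side by side, `C=[N+](C)[N-]C(C)=O` and `C=CC1CC1`, and the step as drawn runs `CC(=O)[N-:3][N+:5](C)=[CH2:4].C1CC1[CH:6]=[CH2:1]>>CC(=O)[N:3]1[N:5](C)[CH2:4][CH2:1][C@@H:6]1C1CC1`.

The step drawn here, read from left to right, is a 1,3-dipolar cycloaddition of an azomethine imine to an alkene.

So what are you looking at in each molecule? Take the left-hand one. Its chain of three heavy atoms is N3, N5 and C4. N3 carries a formal negative charge, N5 carries a formal positive charge, and C4 is a methylene end joined to N5 by a double bond. What sits on that chain? An acetyl group sits on N3, a methyl group sits on N5, and C4 holds two hydrogens.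

Now the right-hand molecule. C1 and C6 are the two carbons of its double bond. C1 is a methylene end as well, with two hydrogens. C6 holds one hydrogen and a cyclopropyl group. The ring of three carbons in that group stands on both sides of the arrow, and none of its bonds is among those that change.

Which bonds do change? Two bonds form. C4-C1 is a new bond, and it joins the methylene end of one molecule to the methylene end of the other. N3-C6 is the second new bond, and it joins the nitrogen with the acetyl group to the carbon with the cyclopropyl group. Does anything break outright? As drawn, nothing does. C4-N5 drops to a single bond. C1-C6 drops to a single bond. The formal charges on N3 and N5 are gone from the drawing of the product.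

Where do you end up? You end up at `CC(=O)[N:3]1[C@@H:6](C2CC2)[CH2:1][CH2:4][N:5]1C`, which has a ring of five atoms running N3, N5, C4, C1, C6. The acetyl group stays on N3, the methyl group stays on N5, and the cyclopropyl group stays on C6, which is now drawn as a stereocentre. C4 and C1 are neighbouring methylene groups in that ring.

And the path between the two ends? It passes through a transition state of exo shape.

Energies are electronic, at B3LYP-D3(BJ)/def2-SVP in the gas phase, counted from the complex of the two partners; how far a bond has come means the share made of its change in Wiberg bond order between the path's two ends. The barrier comes to 7.3 kcal/mol, the reaction energy to -38.5 kcal/mol. The saddle point has C4-C1 at 2.19 Å (bond order 0.37) and N3-C6 at 2.38 Å (bond order 0.23). 31%: so far, on the mean, the two forming bonds have come at the saddle point; over 120 steps of the class, computed alike, the median is 31%, and the middle eight tenths run from 27% to 34%: this step lies inside that span. These steps split at their median reaction energy, -37.5 kcal/mol: the more downhill half has its saddle points at a median of 31%, the other half at 32%: in this class the two halves do not part clearly; this step is of the more downhill half. Beside two other classes computed alike, from the most downhill on, each with its median reaction energy and the median of how far the bonds have come at its saddle points: this step's own class, 120 steps: -37.5 kcal/mol, 31%; 66 steps of the kind a transfer of two hydrogens from formic acid to a carbonyl group, drawn as one step: -17.7 kcal/mol, 42%; 509 steps of the kind a Cope rearrangement: -2.0 kcal/mol, 49%.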